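`[N-:5]=[N+:4]=[O:6].COC(=O)[C:7](NC(C)=O)=[CH2:9]`

C7 of the alkene `[CH2:9]=[C:7](NC(C)=O)C(=O)OC` carries two groups as drawn: a methyl ester group, attached through its carbonyl carbon, and an acetamido group, attached through its nitrogen, which also bears one hydrogen. C9, the other alkene carbon, is a methylene end with two hydrogens and no further group. The partner `[N-:5]=[N+:4]=[O:6]` is a chain of three atoms, N5, N4 and O6, with N4 in the middle. N4 bears a formal positive charge, N5 at one end bears a formal negative charge, and O6 at the other end is drawn uncharged. The reaction as drawn is `[N-:5]=[N+:4]=[O:6].COC(=O)[C:7](NC(C)=O)=[CH2:9]>>COC(=O)[C@:7]1(NC(C)=O)[O:6][N:4]=[N:5][CH2:9]1`. The step drawn here, read from left to right, is a 1,3-dipolar cycloaddition of nitrous oxide to an alkene. Each end of the chain meets one alkene carbon: O6 is joined to C7, the carbon with the two groups, and N5 is joined to C9, the methylene end. Two bonds form, O6-C7 and N5-C9. C7-C9 drops to a single bond, and O6-N4 drops to a single bond. N5-N4 is drawn as a double bond on both sides of the arrow. The ester and acetamido groups stay attached to C7 as drawn, and none of their own bonds is among those that change. At the saddle point the reacting atoms form a ring of five atoms, and the ester carbonyl group is s-trans to the reacting C7-C9 double bond. The product `COC(=O)[C@@:7]1(NC(C)=O)[CH2:9][N:5]=[N:4][O:6]1` is an uncharged molecule with a new five-membered ring of C7, O6, N4, N5 and C9. In it, C7 bears O6, C9 and both groups, four different substituents in all, and C9 bears N5 and its two hydrogens. Gas phase, electronic energies, barriers from the separated molecules; the geometries come from B3LYP-D3(BJ)/def2-SVP. This step's barrier is 21.2 kcal/mol at B3LYP-D3(BJ)/def2-SVP and 25.0 kcal/mol at B3LYP-D3(BJ)/def2-TZVP: it moves by +3.8 kcal/mol. In its class, 75 steps computed alike, the same change comes to +3.5 kcal/mol in the median and to between +3.0 kcal/mol and +4.0 kcal/mol in eight of ten: this step lies inside that span. A next step of this class computed alike: its barrier at B3LYP-D3(BJ)/def2-SVP plus the class's median, give or take 0.5 kcal/mol, is what to expect at B3LYP-D3(BJ)/def2-TZVP: it held in eight of ten or more of these steps. For this step too the sum came within the allowance: 24.7 kcal/mol, 0.3 kcal/mol from its barrier at B3LYP-D3(BJ)/def2-TZVP; with nothing added the two barriers lie 3.8 kcal/mol apart; this step is itself among the 75 steps counted.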